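Student: In `[H]/[N:9]=[N:4]/N(C)[O:7][C:3](N)=O>>[H]/[N:9]=[N+:4](/N(C)[O-:7])[C:3](N)=O`, C3-N4 has to be made and C3-O7 broken; how high is the barrier of such a step, and what can I carry over to the next one?

Tutor: A carbon-nitrogen bond forms and a carbon-oxygen bond breaks: this step and the other members of its class, steps that start from one molecule, taken from two public data sets and computed anew, share this pattern of bonds. In the steps of one class the same bonds change and the same ones share an atom; the members have at most 10 non-hydrogen atoms. Let us read the reactant along its chain, one atom at a time. N9 carries one hydrogen and a double bond to N4. N4 has a single bond to a third chain nitrogen, which carries a methyl group and is bonded to O7. O7 is single-bonded to C3, a carbonyl carbon that also bears an amino group. The reactant is an open chain with no formal charges, and three bonds separate C3 from N4 along it, through O7 and the methylated nitrogen. C3 is the atom that changes partners: in the drawn product it is bonded to N4 in the place of O7. N4 now bears three neighbours, N9, C3 and the methylated nitrogen, and a formal positive charge. O7 stands as the end of a branch on the methylated nitrogen and bears a formal negative charge. Those two charges lie on either side of the methylated nitrogen, and the product as a whole is neutral.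

Counted from the minimum at the reactant end of the path: electronic energies, gas phase, geometries from B3LYP-D3(BJ)/def2-SVP throughout. The barrier of this step: 42.6 kcal/mol at B3LYP/def2-SVP; 42.2 kcal/mol at B3LYP-D3(BJ)/def2-SVP; the move, -0.4 kcal/mol. The class's own record, 120 steps computed alike: a median move of -0.8 kcal/mol, eight of ten from -1.8 kcal/mol to -0.2 kcal/mol: this step lies inside that span. The class's median move, -0.8 kcal/mol, is smaller than the allowance, so it is the allowance that counts; for a next step computed alike expect the barrier at B3LYP-D3(BJ)/def2-SVP within 1.0 kcal/mol of its barrier at B3LYP/def2-SVP plus the class's median: eight of ten or more of the counted steps lay inside. This step's own barriers, 42.6 kcal/mol at B3LYP/def2-SVP and 42.2 kcal/mol at B3LYP-D3(BJ)/def2-SVP, differ by 0.4 kcal/mol; with the median added the sum reads 41.8 kcal/mol and misses by 0.4 kcal/mol: within the allowance. This step is itself among the 120 steps counted.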